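When `c1ccoc1` meets `O=C/C=C/Cl`, does the exo path or the endo path come to the smaller barrier, or can the two not be told apart at all?

Let us draw the atoms out slowly and keep both paths side by side on the board. The diene `o1[cH:5][cH:8][cH:6][cH:7]1` is a ring of five atoms: the oxygen is bonded to C5 and to C7, and C8 and C6 complete the ring. The alkene `O=C/[CH:9]=[CH:3]/Cl` carries the aldehyde group on C9 and the chlorine on C3, and a double bond joins C9 and C3.

Now the changes. Two bonds form, C5-C9 and C7-C3, and each joins a carbon next to the ring oxygen to a carbon of the alkene. C9-C3 drops to a single bond. C5-C8 and C6-C7 each drop to a single bond, and C8-C6 rises to a double bond. In the product the oxygen stays bonded to C5 and C7 and bridges a new ring of six carbon atoms.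

Both paths make these same bonds from the same two molecules, and the fork lies in the name. The exo path ends in `O=C[C@H]1[C@H](Cl)[C@@H]2C=C[C@H]1O2`, and the endo path ends in `O=C[C@@H]1[C@@H](Cl)[C@@H]2C=C[C@H]1O2`. On each path the reacting atoms form a ring of six atoms at the transition state, and in each transition state the aldehyde's carbonyl group is s-cis to the reacting C9-C3 double bond.

Three questions go on the board. How long are the two forming bonds on each path? Which of them has come further? How high is each barrier?

We need one convention for what comes next: the bond orders are of Wiberg's kind, in the IAO basis and the charges are IAO charges, at B3LYP-D3(BJ)/def2-SVP.

Take the exo path. Its optimised saddle point has 2.42 Å for C5-C9 and 1.92 Å for C7-C3 at the exo transition state. At the exo transition state, C7-C3 is further along than C5-C9.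

Now we walk the endo path from the same two molecules. Here the optimised saddle point has 2.58 Å for C5-C9 and 1.83 Å for C7-C3 at the endo transition state. At the endo transition state, C7-C3 is further along than C5-C9.

Where do these structures stand on the way from one side of the reaction to the other? The transition state is central in both paths.

We can turn to the heights. Energies are given in electronic energy at ωB97M-V/def2-TZVP//B3LYP-D3(BJ)/def2-SVP in the gas phase, unless something else is named, and a barrier is counted from the separated molecules. For our two paths, the barrier in electronic energy above the separated molecules at ωB97M-V/def2-TZVP//B3LYP-D3(BJ)/def2-SVP in the gas phase on the endo path, 19.7 kcal/mol, and that on the exo path, 20.3 kcal/mol, are about the same. The gap gets its own line on the board: the barrier in electronic energy above the separated molecules at ωB97M-V/def2-TZVP//B3LYP-D3(BJ)/def2-SVP in the gas phase of the exo path and that of the endo path lie 0.6 kcal/mol apart, which counts as about the same. That brings us back to the opening question: the endo path and the exo path lie too close to name a winner.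

Where, then, do the two saddle points differ? We set each new bond beside its counterpart on the other path. Start with the bond that joins the aldehyde-bearing carbon to the ring: C5-C9 at the exo transition state, 2.42 Å, is shorter than that bond at the endo transition state, 2.58 Å. Then comes the bond to the chlorine-bearing carbon: C7-C3 at the endo transition state, 1.83 Å, is shorter than that bond at the exo transition state, 1.92 Å.

And the charges on the reacting carbons? The two paths are about the same in the charge on C5, the charge on C7 and the charge on C9, all at the transition state. For the chlorine-bearing carbon the calculation has a charge of -0.11 e on C3 at the exo transition state, beside a charge of -0.09 e on C3 at the endo transition state.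

What about the two products? The reaction energy in electronic energy between the separate, relaxed molecules of the two sides at ωB97M-V/def2-TZVP//B3LYP-D3(BJ)/def2-SVP in the gas phase on the endo path, -11.5 kcal/mol, and that on the exo path, -12.2 kcal/mol, are about the same.

Last, how do the two barriers read at the level of the geometries? The barrier in electronic energy above the separated molecules at B3LYP-D3(BJ)/def2-SVP in the gas phase on the exo path, 16.4 kcal/mol, is higher than that on the endo path, 15.3 kcal/mol.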